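In `C[C:4]1(C)[C:9](=O)[O:3][C@H:6]1c1cccc(C(F)(F)F)c1>>C[C:4](C)=[CH:6]c1cccc(C(F)(F)F)c1.O=[C:9]=[O:3]`, C4-C9 breaks, C6-O3 breaks, C4-C6 rises to a double bond and O3-C9 rises to a double bond. Reading the drawing: the ring of the reactant has four atoms, C4, C9, O3 and C6, and all four bonds on my list are bonds of that ring. C4 carries two methyl groups, C6 carries one hydrogen and the aryl ring with its trifluoromethyl group, and C9 is the carbonyl carbon. So C4 and C6 end up as the two alkene carbons of `CC(C)=Cc1cccc(C(F)(F)F)c1`, while C9 leaves with O3 as `O=C=O`. As drawn, from left to right, this step is a loss of carbon dioxide from a beta-lactone ([2+2] cycloreversion to an alkene).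

Note to self on the structures: the saddle point and the minima on both sides were optimised at B3LYP-D3(BJ)/def2-SVP, and every other level here is a single point on those structures. What do I want to know? How high is the barrier at that level? What does each other level give for the barrier and for the reaction energy? How far is each barrier from the value at the geometry's own level?

Barriers are counted from the reactant at its lowest located minimum; unless something else is named they are given in electronic energy, in the gas phase, at B3LYP-D3(BJ)/def2-SVP. Starting from `CC1(C)C(=O)O[C@H]1c1cccc(C(F)(F)F)c1`, the calculation finds a barrier in electronic energy above the reactant at its lowest located minimum at B3LYP-D3(BJ)/def2-SVP in the gas phase that comes to 38.4 kcal/mol. For the two sides of the step there is a reaction energy in electronic energy between the separate, relaxed molecules of the two sides at B3LYP-D3(BJ)/def2-SVP in the gas phase that comes to -10.7 kcal/mol.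

Next, the same functional with another basis set: this single point has a barrier in electronic energy above the reactant at its lowest located minimum at B3LYP-D3(BJ)/6-31G(d)//B3LYP-D3(BJ)/def2-SVP in the gas phase that comes to 37.4 kcal/mol. The two sides come with a reaction energy in electronic energy between the separate, relaxed molecules of the two sides at B3LYP-D3(BJ)/6-31G(d)//B3LYP-D3(BJ)/def2-SVP in the gas phase that comes to -9.5 kcal/mol.

Now another functional on the basis set of the geometry: here the saddle point stands at a barrier in electronic energy above the reactant at its lowest located minimum at ωB97X-D/def2-SVP//B3LYP-D3(BJ)/def2-SVP in the gas phase that comes to 47.0 kcal/mol. In electronic energy in the gas phase, the change from B3LYP-D3(BJ)/def2-SVP to ωB97X-D/def2-SVP//B3LYP-D3(BJ)/def2-SVP raises the barrier, counted from the reactant at its lowest located minimum, by 8.7 kcal/mol. For the two sides I note a reaction energy in electronic energy between the separate, relaxed molecules of the two sides at ωB97X-D/def2-SVP//B3LYP-D3(BJ)/def2-SVP in the gas phase that comes to -6.0 kcal/mol.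

The remaining level changes both names: the saddle point now comes with a barrier in electronic energy above the reactant at its lowest located minimum at ωB97M-V/def2-TZVP//B3LYP-D3(BJ)/def2-SVP in the gas phase that comes to 45.0 kcal/mol. In electronic energy in the gas phase, the change from B3LYP-D3(BJ)/def2-SVP to ωB97M-V/def2-TZVP//B3LYP-D3(BJ)/def2-SVP raises the barrier, counted from the reactant at its lowest located minimum, by 6.6 kcal/mol. The two sides of the step close the notes with a reaction energy in electronic energy between the separate, relaxed molecules of the two sides at ωB97M-V/def2-TZVP//B3LYP-D3(BJ)/def2-SVP in the gas phase that comes to -9.2 kcal/mol.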